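The bonds to make in `CCC(=O)[N-:5][N+:3](C)=[CH2:6].C[CH:7]=[CH2:1]>>CCC(=O)[N:5]1[N:3](C)[CH2:6][C@@H:7](C)[CH2:1]1` are C6-C7 and N5-C1. Nothing is cut off outright: C6-N3 drops to a single bond, and C7-C1 drops to a single bond. The product is a five-membered ring, `CCC(=O)N1C[C@H](C)CN1C`.

Now the one change. The partner `C=[N+](C)[N-]C(=O)CC` stays as it is. The alkene `[CH2:1]=[CH:7]C` carries a methyl group on C7, and in the second reaction the alkene `[CH2:1]=[CH:7]C(=O)OC` carries a methoxycarbonyl group on that same carbon. Either group sits directly on C7, an atom that gains a bond, and next to C1, which gains the other one. What does swapping one group for the other do to the barrier? And what happens at each new bond in the transition state?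

Before any numbers, the ground rules: unless something else is named, barriers are counted from the separated molecules and given in electronic energy, in the gas phase, at ωB97M-V/def2-TZVP//B3LYP-D3(BJ)/def2-SVP. With that settled, from the methyl member to the methoxycarbonyl member the barrier in electronic energy above the separated molecules at ωB97M-V/def2-TZVP//B3LYP-D3(BJ)/def2-SVP in the gas phase goes down by 9.6 kcal/mol, from 14.4 kcal/mol to 4.8 kcal/mol. The method behind the geometries has its own figures: the barrier in electronic energy above the separated molecules at B3LYP-D3(BJ)/def2-SVP in the gas phase for the methyl member, 9.0 kcal/mol, is higher than that for the methoxycarbonyl member, -0.8 kcal/mol.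

Now the two transition states, bond by bond. The charges are IAO charges and the bond orders are of Wiberg's kind, in the IAO basis, at B3LYP-D3(BJ)/def2-SVP. In the calculation, the transition state is early in both members. The group stands on C7. The bond to look at next is C6-C7. How long is it with each group? In the optimised structures, C6-C7 at the transition state of the methoxycarbonyl member, 2.38 Å, is longer than that bond at the transition state of the methyl member, 2.22 Å. The bond made at C1 is N5-C1. How long is that one? Here the calculation has it that N5-C1 at the transition state of the methyl member, 2.28 Å, is longer than that bond at the transition state of the methoxycarbonyl member, 2.10 Å.

Then the charges on the four atoms that take part in the new bonds, beginning with the alkene. What sits on the carbon bearing the group? The charge on C7 at the transition state of the methyl member, -0.16 e, is more positive than that at the transition state of the methoxycarbonyl member, -0.26 e. On the other alkene carbon, the charge on C1 at the transition state of the methoxycarbonyl member, -0.19 e, is more positive than that at the transition state of the methyl member, -0.24 e. On the unchanged partner, the charge on N5 at the transition state of the methoxycarbonyl member, -0.28 e, is more positive than that at the transition state of the methyl member, -0.31 e, and the charge on C6 at the transition state of the methyl member, -0.16 e, and that at the transition state of the methoxycarbonyl member, -0.14 e, are about the same.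

Where does the step end? The reaction energy in electronic energy between the separate, relaxed molecules of the two sides at ωB97M-V/def2-TZVP//B3LYP-D3(BJ)/def2-SVP in the gas phase for the methyl member, -48.0 kcal/mol, and that for the methoxycarbonyl member, -48.9 kcal/mol, are about the same.

Does the barrier go along with the N5-C1 distance at the transition state?

In this pair the lower barrier in electronic energy above the separated molecules at ωB97M-V/def2-TZVP//B3LYP-D3(BJ)/def2-SVP in the gas phase goes with the shorter N5-C1 distance at the transition state.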